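`c1cncc(-[n:3]2[n:7][cH:6][n:9][n:1]2)c1`

A pyridyl group sits on N3 and a hydrogen sits on C6, while N1, N7 and N9 carry no group. The reactant is a tetrazole, a five-membered ring of four nitrogens and one carbon. In that ring N3 has N1 and N7 as neighbours, and C6 has N7 and N9. As drawn, the reaction is `c1cncc(-[n:3]2[n:7][cH:6][n:9][n:1]2)c1>>c1cncc([N-:3][N+:7]#[CH:6])c1.[N:9]#[N:1]`. As drawn, from left to right, this step is a loss of dinitrogen from a 2-substituted tetrazole to a nitrile imine.

Two bonds of the ring break, C6-N9 and N3-N1. N1 and N9 leave as dinitrogen, and N3, N7 and C6 stay on the pyridyl group as a chain of three atoms. In that chain, N3 bears a negative formal charge and N7 a positive one.

The forecaster reasoned, mistakenly, that the ring would have to pay for two high-energy pi systems at once; the nitrile imine is high in energy, but dinitrogen is very stable. That supposed cost was expected to fix the height of the barrier. The forecaster thought that the pyridyl ring would stabilise negative charge arriving on N3 as N3-N1 lengthened. It reasoned that a nitrogen-nitrogen bond should be weaker than C6-N9. N3-N1 was therefore expected to change first, and C6-N9 should then go as the dinitrogen unit moved off. The forecaster concluded that the path would run in one stage through a single transition state. That transition state was expected to be central.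

The calculation now takes over, and unless something else is named, an energy here is an electronic energy at B3LYP-D3(BJ)/def2-SVP in the gas phase and a barrier is counted from the minimum at the reactant end of the path. Bond orders are Wiberg bond orders in the IAO basis and charges are IAO charges. The two bonds to watch are C6-N9 and N3-N1. 3% of the way along the stretch of the path in which the bonds change, the electronic energy at B3LYP-D3(BJ)/def2-SVP in the gas phase lies 10.9 kcal/mol above the minimum at the reactant end of the path; C6-N9 measures 1.36 Å (bond order 1.31), N3-N1 measures 1.47 Å (1.12).

Which changes first, N3-N1 or C6-N9? The blind forecast that N3-N1 would change before C6-N9 along the path holds: along the path N3-N1 changes before C6-N9. N3-N1 is half changed at 30% of the stretch of the path in which the bonds change. C6-N9 is half changed at 62% of that stretch.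

What form does the energy profile take? The blind forecast that the path would run in one stage does not hold: the path runs in two stages through a single transition state, with no minimum between them.

Where does the transition state lie? The transition state lies at 67% of the stretch of the path in which the bonds change. As for its character, the blind forecast that the transition state would be central does not hold: the two breaking bonds have made 70% of their change in bond order at the transition state, on average: by that measure (under 40% early, over 60% late) it is late; where it lies on the way, in per cent of the stretch, is another measure.

How high is that transition state? The calculation gives a barrier of 47.1 kcal/mol in electronic energy above the minimum at the reactant end of the path at ωB97M-V/def2-TZVP//B3LYP-D3(BJ)/def2-SVP in the gas phase. The same saddle point carries a barrier of 39.2 kcal/mol in electronic energy above the minimum at the reactant end of the path at B3LYP-D3(BJ)/def2-SVP in the gas phase. The blind forecast of 42.0 kcal/mol for the barrier in electronic energy above the minimum at the reactant end of the path at B3LYP-D3(BJ)/def2-SVP in the gas phase lies 2.8 kcal/mol over the calculated value.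

On the other side of the saddle point, attention returns to C6-N9 and N3-N1. 98% of the way along the stretch of the path in which the bonds change, the electronic energy at B3LYP-D3(BJ)/def2-SVP in the gas phase lies 26.7 kcal/mol above the minimum at the reactant end of the path; C6-N9 measures 2.39 Å (bond order 0.09), N3-N1 measures 2.48 Å (0.07). From the point at 98% of that stretch the energy has 8.6 kcal/mol yet to fall to the minimum at the product end of the path. The step carries an 18.1 kcal/mol reaction energy in electronic energy between the minima at the two ends of the path at B3LYP-D3(BJ)/def2-SVP in the gas phase.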